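In this series of cycloadditions, the groups on and next to the reacting atoms can be read directly from the drawing. Take the methoxy member, `CC[C:2]#[N+:5][CH2-:6].CO[C:3](C)=[CH2:9]>>CC[C:2]1=[N:5][CH2:6][CH2:9][C@:3]1(C)OC`. On one partner, C2 carries an ethyl group and C6 is a bare methylene end. As drawn, C6 bears a formal negative charge and N5 a formal positive one, and neither charge remains in the product. On the alkene, C9 is also a bare methylene end, while C3 carries a methyl group and the group that varies. The partner `[CH2-][N+]#CCC` is common to all four members, and the alkene alone changes from one member to the next. At C3 stands the methoxy group in `C=C(C)OC`, the trifluoromethyl group in `C=C(C)C(F)(F)F`, the methylthio group in `C=C(C)SC` and the formyl group in `C=C(C)C=O`.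

The bond changes as drawn are shared. Two bonds form, C2-C3 and C6-C9, while C2-N5 drops from a triple to a double bond and C3-C9 drops to a single bond. The methoxy product, `CC[C:2]1=[N:5][CH2:6][CH2:9][C@:3]1(C)OC`, contains a ring of five atoms, and the other three products contain the same ring. The varied group is attached to C3, so it sits at one end of the new bond C2-C3 and has no direct bond to either atom of C6-C9.

The drawings divide the members into two pairs. In the methoxy and methylthio members, the atom joined to C3 is an oxygen or a sulfur that carries a methyl group. In the trifluoromethyl and formyl members, that atom is a carbon. It carries three fluorines in the first case, and a hydrogen and a doubly bound oxygen in the second. Several questions are open. How high is the barrier in each member? Do the two pairs stay apart in the barriers, or do they mix? Which other quantity changes from member to member along with the barrier?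

For the energies, what follows is electronic energy at ωB97M-V/def2-TZVP on geometries from B3LYP-D3(BJ)/def2-SVP in the gas phase, with each barrier counted from the separated molecules, wherever nothing else is named. In rising order of the barrier in electronic energy above the separated molecules at ωB97M-V/def2-TZVP//B3LYP-D3(BJ)/def2-SVP in the gas phase: the formyl member, -0.2 kcal/mol; the trifluoromethyl member, 2.3 kcal/mol; the methylthio member, 5.4 kcal/mol; the methoxy member, 11.7 kcal/mol. The series covers a range of 11.9 kcal/mol between the lowest and the highest value of the barrier in electronic energy above the separated molecules at ωB97M-V/def2-TZVP//B3LYP-D3(BJ)/def2-SVP in the gas phase in the series.

The reaction energy is the obvious quantity to place beside these barriers. In rising order of the reaction energy in electronic energy between the separate, relaxed molecules of the two sides at ωB97M-V/def2-TZVP//B3LYP-D3(BJ)/def2-SVP in the gas phase: the trifluoromethyl member, -79.2 kcal/mol; the methylthio member, -76.9 kcal/mol; the formyl member, -74.0 kcal/mol; the methoxy member, -72.3 kcal/mol. Does the reaction energy go along with the barrier?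

Among the four members, in four of the six pairs that differ in both, the lower barrier in electronic energy above the separated molecules at ωB97M-V/def2-TZVP//B3LYP-D3(BJ)/def2-SVP in the gas phase goes with the lower reaction energy between the separate, relaxed molecules of the two sides, in the other two with the higher: the two do not go one way together.

Attention now turns to the two new bonds at the saddle point. For these, bond orders are Wiberg bond orders in the IAO basis, at B3LYP-D3(BJ)/def2-SVP. Over the series, the transition state is early in all four members. Which of the two new bonds has come further in each member? C2-C3 stands at 26% of its change in bond order at the transition state of the methoxy member, and C6-C9 stands at 26% of its change in bond order. C6-C9 and C2-C3 are about equally far along at the transition state of the methoxy member. With the trifluoromethyl group on C3, C2-C3 stands at 20% of its change in bond order at the transition state of the trifluoromethyl member, and C6-C9 stands at 23% of its change in bond order. At the transition state of the trifluoromethyl member, C6-C9 and C2-C3 are about equally far along. The sulfur-bearing group gives a further pair of values: C2-C3 stands at 21% of its change in bond order at the transition state of the methylthio member, and C6-C9 stands at 24% of its change in bond order. At the transition state of the methylthio member, C6-C9 and C2-C3 are about equally far along. With the formyl group on C3, C2-C3 stands at 12% of its change in bond order at the transition state of the formyl member, and C6-C9 stands at 24% of its change in bond order.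

Distances offer a second view of the same two bonds, and the optimised structures supply them directly. C2-C3 at the transition state of the methoxy member, 2.35 Å, is shorter than C6-C9, 2.50 Å, and C6-C9 at the transition state of the formyl member, 2.47 Å, is shorter than C2-C3, 2.58 Å. For C2-C3 alone, across the members, the bond that ends at the carbon with the varied group gives this sequence: in rising order of the length of C2-C3 at the transition state: the methoxy member, 2.35 Å; the methylthio member, 2.43 Å; the trifluoromethyl member, 2.47 Å; the formyl member, 2.58 Å. Does this distance go along with the barrier?

Among the four members, the C2-C3 distance at the transition state shrinks as the barrier in electronic energy above the separated molecules at ωB97M-V/def2-TZVP//B3LYP-D3(BJ)/def2-SVP in the gas phase rises.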